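How far along its path does the saddle point of this step lie, and where does that place the step among its like? In the reaction as drawn, `COC(=O)C[C:8]#[N+:9][S-:5].c1coc([CH:6]=[CH2:1])c1>>COC(=O)C[C:8]1=[N:9][S:5][C@H:6](c2ccco2)[CH2:1]1`, the carbon C8 of the nitrile sulfide carries a methylene group, and that methylene group carries a methyl ester group. The ester carbon stands two bonds away from C8. The atoms C8, N9 and S5 make a chain, with a formal positive charge on N9 and a formal negative charge on S5, and S5 carries nothing beyond N9. The alkene partner is a furan ring with a vinyl group on it. C1 is the open methylene end of that vinyl group, with two hydrogens and no substituent. C6 is the inner vinyl carbon, with one hydrogen, and it is bonded to the furan carbon next to the ring oxygen. That furan ring has five atoms, four carbons and one oxygen, and it is drawn unchanged on both sides of the arrow, as is the methyl ester group. As drawn, from left to right, this step is a 1,3-dipolar cycloaddition of a nitrile sulfide to an alkene.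

The account of the step comes from the atoms that have to be linked. The carbon C8 joins the methylene end C1, and C8-C1 forms. The sulfur S5 joins the furan-bearing carbon C6, and S5-C6 forms. C8-N9, drawn as a triple bond in the nitrile sulfide, drops to a double bond in the product. C1-C6, drawn as a double bond in the alkene partner, drops to a single bond. The drawn product carries no formal charges. Its new ring has five atoms. In that ring, C8 still carries the methylene group with the methyl ester group, and it is double-bonded to N9. S5 stands between N9 and C6. C6 carries the furan ring and one hydrogen and is drawn as a stereocentre. C1 is now a ring methylene group between C8 and C6.

A bond's progress is the share made of its change in Wiberg bond order from end to end of the path; the energies, electronic, in the gas phase, at B3LYP-D3(BJ)/def2-SVP, count from the complex of the two partners. The step has a barrier of 10.6 kcal/mol and a reaction energy of -35.7 kcal/mol. The saddle point in numbers: C8-C1 2.21 Å (bond order 0.28) and S5-C6 3.04 Å (bond order 0.16). On the mean the two forming bonds have come 23% of their way at the saddle point; the 410 steps of its class computed alike show a median of 27%, eight of ten between 22% and 32%: this step lies at the lower edge of that span, within a point of its end. These steps split at their median reaction energy, -33.6 kcal/mol: the more downhill half has its saddle points at a median of 26%, the other half at 29%: in this class the bonds have come less far at the saddle points of the more downhill steps; this step is of the more downhill half. Three classes, computed alike and ordered by their median reaction energies, each with that median and, behind it, the median of how far the bonds have come at its saddle points: this step's class, 410 steps: -33.6 kcal/mol, 27%; a transfer of two hydrogens from formic acid to an imine, drawn as one step, 37 steps: -17.3 kcal/mol, 50%; an electrocyclic ring opening of a cyclobutenone to a vinylketene, 632 steps: -1.5 kcal/mol, 59%. Within 5 points of the median of this step's class: there lie eight of ten or more of its steps, and so much a next step of the class has to allow for; less far the more downhill that next step is. With the geometries unchanged, a better level, ωB97M-V/def2-TZVP, gives this step a barrier of 15.4 kcal/mol and a reaction energy of -45.1 kcal/mol. At ωB97M-V/def2-TZVP the median reaction energy for this step's class would be about -44 kcal/mol in place of -33.6 kcal/mol.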